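The forecaster saw `C/[N:5]=[N+:1](\C)[N-:9]c1ccccc1Cl.[CH:6]#[CH:4]>>C[N:5]1[N:1](C)[N:9](c2ccccc2Cl)[CH:4]=[CH:6]1` and reasoned that the occupied orbital of the nitrogen chain would mix mainly with the empty orbital of the alkyne. The step drawn here, read from left to right, is a 1,3-dipolar cycloaddition of an azimine to an alkyne. Partner A is `C/[N:5]=[N+:1](\C)[N-:9]c1ccccc1Cl`, which bears N1, N5 and N9, and partner B is `[CH:6]#[CH:4]`, which bears C4 and C6.

What can be read off the drawing? N1 stands in the middle of the chain, carries a methyl group and bears the formal positive charge. N5 carries the other methyl group. N9 bears the formal negative charge and carries a phenyl ring with a chlorine on the carbon next to the point of attachment. Two bonds form, N5-C6 and N9-C4, and a ring of five atoms closes.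

What did that picture promise for the two distances? The forecaster reasoned that the occupied orbital would have its largest coefficient on the anionic N9. It reasoned that N9-C4 should be somewhat more advanced. It also expected the aryl ring to draw the N9 lone pair away, which should keep the two bonds close in progress. N5 should form its bond a little later and at a slightly longer distance.

And the height of the barrier? The forecaster judged the azimine a reactive partner that should lower the cost. It reasoned that acetylene would be a poor partner and that the aryl ring would add some cost. Counting from the complex of the two partners was thought to add a little more. The forecaster inferred a figure for the barrier from these items.

Where on the path would the saddle point stand? The forecaster concluded that it would be central, since the forming bonds would still be long and the acetylene would have only begun to bend.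

What has to be known now is how close the atoms come. Take N5 and C6. The optimised structure has N5-C6 measuring 2.06 Å at the transition state. The forecast of 2.28 Å for N5-C6 came out 0.22 Å too long. The same question goes to N9 and C4. Here the calculation finds N9-C4 measuring 2.19 Å. The forecast of 2.18 Å for N9-C4 came out 0.01 Å too short, which counts as a hit. What do these contacts have to reach? As a scale, the path ends with N5-C6 measuring 1.41 Å at the product end of the path and N9-C4 measuring 1.42 Å.

With the geometry in hand, the height can be asked for. Unless something else is named, an energy here is an electronic energy at ωB97M-V/def2-TZVP on geometries from B3LYP-D3(BJ)/def2-SVP in the gas phase, and a barrier is counted from the complex of the two partners. The calculation gives a barrier of 20.6 kcal/mol in electronic energy above the complex of the two partners at ωB97M-V/def2-TZVP//B3LYP-D3(BJ)/def2-SVP in the gas phase. The blind forecast of 17.0 kcal/mol for the barrier in electronic energy above the complex of the two partners at ωB97M-V/def2-TZVP//B3LYP-D3(BJ)/def2-SVP in the gas phase came out 3.6 kcal/mol too low. And how much energy separates the two ends? Next comes a reaction energy in electronic energy between the minima at the two ends of the path at ωB97M-V/def2-TZVP//B3LYP-D3(BJ)/def2-SVP in the gas phase that comes to -45.0 kcal/mol.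

Does an intermediate interrupt the way? The path runs in one stage.

How far have the bonds come at the saddle point? Charges are IAO charges and bond orders are Wiberg bond orders in the IAO basis, at B3LYP-D3(BJ)/def2-SVP. The new contacts show N5-C6 with a bond order of 0.38 at the transition state and N9-C4 with a bond order of 0.32. The forecast that N9-C4 would be somewhat more advanced does not hold: N5-C6 is the shorter contact and has the slightly higher bond order. Within the partners, the computed structure has N5-N1 with a bond order of 1.32, N1-N9 with a bond order of 1.27 and C6-C4 with a bond order of 2.53. Has charge crossed between the partners? Partner A has given up 0.04 e of charge at the transition state, and partner B has taken up 0.04 e of charge at the transition state. What remains is progress as a share of the whole change. N5-C6 has covered 34% of the way to its product bond order at the transition state, and N9-C4 has covered 31% of the way to its product bond order. On average the two forming bonds stand at 32% of their change in bond order. The blind forecast that the transition state would be central does not hold: the saddle point is early.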